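I start with the groups next to the metal. `[Rh+2:3]<-1<-2<-3<-4(<-[n:5]5c(cc(-c6ccncc6)cc5-c5ccncc5)-c5ccs[cH:4]5)(<-[cH]5[cH-]4[cH]3[cH]1[cH]52)[O:2]C(=[O:1])C>>[Rh+2:3]<-1<-2<-3<-45(<-[cH]6[cH]4[cH-]1[cH]2[cH]36)(<-[O:2]=C([OH:1])C)<-[n:5]1c(-c2ccncc2)cc(-c2ccncc2)cc1-c1ccs[c:4]51` The ligands on Rh3 at the start include cyclopentadienyl and acetate. The acetate holds Rh3 through O2, with O1 left open. A pyridine ring holds Rh3 through N5, and it carries two pyridyl rings and a thiophene ring. At the start C4 is within reach of Rh3, a contact that is not drawn. The step is a carbon-hydrogen cleavage at rhodium in which a bound carboxylate takes the hydrogen. As drawn, Rh3-C4 and H4-O1 form, and C4-H4 breaks. OrbMol v2 (a neural network potential) provided both geometries and energies. The system is a cation with one charge, treated without a counterion.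

The forecast came first; it saw the drawing, the type of step and a note on the start, and no number. The forecaster took the centre as a cationic, strongly electrophilic rhodium under an open, unsubstituted ring, with N5 anchoring the substrate and O1 already pointing at H4, and reasoned that only the proton transfer remained to be paid for, which called for a small barrier. C4 stood next to sulfur, the most acidic site on thiophene, and the electron-poor pyridine with its pyridyl groups seemed to help the deprotonation further, while the new metal ring looked unstrained. For the overall change the forecaster weighed a strong metal-aryl bond against a neutral acid on O2, a weaker ligand than anionic acetate, with nothing around the bare cation to stabilise it, and settled on a mildly downhill step. At the saddle point the metal-carbon bond seemed almost fully formed, the contact being tight and the metal assisting. The carbon-hydrogen bond seemed clearly stretched, with the proton roughly midway to O1.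

Now the calculation. Opening the carboxylate chelate comes before this step and is not in the barrier. OrbMol v2 imitates ωB97M-V/def2-TZVPD, and a small network taught at that level on similar steps corrected the electronic energies. I turn to the energies. Values are gas-phase electronic energy, counted from the first minimum. The path climbs over a 7.5 kcal/mol barrier. The path was followed from one starting conformer. The end lies 10.9 kcal/mol below the start. From the end I read an activation barrier of 18.4 kcal/mol for the way back. The guess of 7.0 kcal/mol for the barrier lay 0.5 kcal/mol too low. For the end minus the start the guess came to -4.0 kcal/mol, 6.9 kcal/mol too high. Zero-point energy is missing from the electronic energies, and a hydrogen moves in this step.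

How far has the metal come at the top? Rh3-C4 is 2.19 Å at the saddle point, against 2.44 Å in the reactant form and 2.00 Å in the product form. The guess for Rh3-C4 at the saddle, 2.18 Å, lay 0.01 Å too short. How far has the hydrogen gone? C4-H4 goes from 1.08 Å in the reactant form to 1.24 Å at the saddle point. For C4-H4 in the transition state the forecast came to 1.34 Å, 0.10 Å too long. H4-O1 goes from 1.40 Å at the transition state to 0.98 Å in the product form. The angle C4-H4-O1 measures 175° at the saddle. I check the other atoms on the metal. Rh3-O2 stands at 2.08 Å at the saddle, against 2.04 Å in the reactant form and 2.16 Å in the product form. Rh3-N5 is 2.11 Å in the reactant form, 2.13 Å in the transition state and 2.15 Å in the product form. The angle O2-Rh3-C4 measures 95° in the transition structure. At the saddle point the angle N5-Rh3-C4 is 79°, in the product form 78°.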